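Bonds to make and break in `CC(C)(C)[C:1]1=[CH:9][C@H:2]2[CH:5]=[CH:4][C@@H:6]1[CH2:10][CH2:8]2>>CC(C)(C)[c:1]1[cH:9][cH:2][cH:5][cH:4][cH:6]1.[CH2:10]=[CH2:8]`: C2-C8 and C6-C10 break, and no new pair of atoms gets joined. The step drawn here, read from left to right, is a retro-Diels-Alder loss of an alkene from a bicyclooctadiene to an arene. C2 and C6 are the bridgeheads of the reactant, each with one hydrogen and each a drawn stereocentre. Three two-carbon links join them: C9 and C1 with a double bond, C5 and C4 with a double bond, and the methylene pair C8 and C10. The tert-butyl group sits on C1, the alkene carbon bonded to C6; C9, C5 and C4 each carry one hydrogen. Breaking C2-C8 and C6-C10 detaches the methylene pair as ethylene, and C10-C8 rises to a double bond. The six-membered carbon ring through C1, C9, C2, C5, C4 and C6 ends up as the ring of tert-butylbenzene, where C2 and C6 are arene carbons and neither is a stereocentre. C2-C9, C2-C5, C1-C6 and C6-C4, single in the reactant, gain double-bond character. C9-C1 and C4-C5, double in the reactant, become arene ring bonds. As its zero a barrier has the reactant at its lowest located minimum; all barriers rest on electronic energies from B3LYP-D3(BJ)/def2-SVP; nothing was optimised in a solvent model: the gas-phase geometries are kept, and the energy in such a model is computed on them as they are. For this step a barrier of 30.3 kcal/mol in the gas phase stands beside one of 29.7 kcal/mol in a conductor-like polarizable continuum model of acetonitrile; that makes a shift of -0.6 kcal/mol. Among the steps counted for the class, 158 in all, the median of the shifts is -0.7 kcal/mol, and -1.2 kcal/mol to -0.1 kcal/mol is the span of eight in ten; this step belongs to those counted and lies within that span. As for a further step of this class, the barrier in the conductor-like model of acetonitrile is estimated as the one in the gas phase less 0.7 kcal/mol; that estimate has a margin of 0.6 kcal/mol, the farthest that the span runs from its median; the margin tells how well the one medium's barrier can stand in for the other's, nothing on the continuum model's accuracy; with 0.6 kcal/mol of margin on 0.7 kcal/mol, eight cases of ten share the sign of the shift, while its size runs from -1.2 kcal/mol to -0.1 kcal/mol. On the present step 30.3 kcal/mol less 0.7 kcal/mol comes out at 29.6 kcal/mol; the barrier computed in the conductor-like model of acetonitrile is 29.7 kcal/mol, a distance of 0.1 kcal/mol, inside the margin; had nothing been taken off, 0.6 kcal/mol would lie between the two.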